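What could the forecaster see, and what not? It saw the drawn reactant `C=[C:7]=[C:2](C)[O:9][CH:8](C)O` and the drawn product `C=[C:7]([C:2](C)=[O:9])[CH:8](C)O`, the list of bonds that change, and the level and medium asked for. It saw no geometry of the saddle point and no energy.

What do the drawings say by themselves? In the reactant, C8 is bonded to O9, and O9 is bonded to C2. C2 is doubly bonded to C7, the middle carbon of the allene. C8 also carries a methyl group and a hydroxyl group. In the product, C8 sits on C7 and O9 is a ketone oxygen on C2. So C8-C7 forms and C8-O9 breaks. C2-O9 rises to a double bond, and C2-C7 drops to a single bond. The four reacting atoms C8, O9, C2 and C7 make a ring of four atoms at the transition state.

How did the forecaster reason toward the shape of the saddle point? The forecaster reasoned that such a shift of a saturated carbon is hard on orbital grounds. It therefore expected a polarised transition state with stretched bonds. The forecaster argued that the methyl and hydroxyl groups on the migrating carbon would support positive charge there. It expected the old bond to oxygen to be largely gone, and it expected the new bond to carbon to be only partly made and the longer of the two.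

How did it place the transition state and the barrier? The forecaster thought that the gain of an enone from a cumulene should release much energy, and it reasoned that this would pull the bond making toward the reactant side. The forecaster judged that this pull would be balanced by the advanced bond breaking. It expected the difficulty of the shift to keep the barrier up.

What does the geometry look like? The calculation gives 2.61 Å for C8-C7 and 2.36 Å for C8-O9 at the transition state.

How far has each bond changed there? For what comes next, charges are IAO charges and bond orders are Wiberg bond orders in the IAO basis, at B3LYP-D3(BJ)/def2-SVP on the data set's geometries. The calculation gives a C8-C7 bond order of 0.25 at the transition state and a C8-O9 bond order of 0.23. On each bond's share: C8-C7 has made 25% of its change in bond order, and C8-O9 has made 76% of its change in bond order. On the pair as a whole: the two forming and breaking bonds have made 51% of their change in bond order on average. The other two ring bonds show a C2-O9 bond order of 1.54 and a C2-C7 bond order of 1.30.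

Where does the charge sit? The calculation gives 0.24 e on C8, -0.47 e on O9 and -0.28 e on C7.

How high is the barrier? For the energies, the level is B3LYP-D3/TZVP in the gas phase and the energies are given in electronic energy, unless something else is named; a barrier is counted from the reactant as the data set optimised it on its own. The saddle point and the energies, at B3LYP-D3/TZVP, come from the RGD1 data set, which assigned the saddle point to this reaction with a trained classifier and reports no path followed from it at a DFT level; ours, on the data set's geometries, are the bond orders and charges, at B3LYP-D3(BJ)/def2-SVP. The calculation gives a 57.3 kcal/mol barrier in electronic energy at B3LYP-D3/TZVP in the gas phase (above the reactant as the data set optimised it on its own). It also gives a reaction energy in electronic energy at B3LYP-D3/TZVP in the gas phase (between the molecules of the two sides, each as the data set optimised it on its own) that comes to -26.9 kcal/mol. For the back reaction it gives an 84.2 kcal/mol reverse barrier in electronic energy at B3LYP-D3/TZVP in the gas phase (above the product as the data set optimised it on its own).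

What became of each item? On the forming bond: the blind forecast of 2.20 Å for C8-C7 at the transition state was 0.41 Å too short. On the breaking bond: the forecast of 2.05 Å for C8-O9 was 0.31 Å too short. On the position of the saddle point: the blind forecast that the transition state would be central holds: the transition state is central. On the barrier: the blind forecast of 33.0 kcal/mol for the barrier in electronic energy at B3LYP-D3/TZVP in the gas phase (above the reactant as the data set optimised it on its own) was 24.3 kcal/mol too low.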